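How high is the barrier of this step, `COCCN(C(=O)[CH2:4][Cl:1])C(=C(C)C)c1ccc(C)cc1C.CNC(=O)[C@H](C[S-:9])NC(C)=O>>CNC(=O)[C@H](C[S:9][CH2:4]C(=O)N(CCOC)C(=C(C)C)c1ccc(C)cc1C)NC(C)=O.[Cl-:1]`? The step drawn here, read from left to right, is a displacement of chloride from a chloroacetamide by a thiolate.

Before any energy, what can be read off the drawing? In the substrate, C4 is a methylene carbon whose two other neighbours are Cl1 and the carbonyl carbon of an amide. The amide nitrogen bears a methoxyethyl chain and an alkene carbon, and that alkene carbon also holds a benzene ring with two methyl groups. In the cysteine thiolate, S9 carries the negative charge and sits on a methylene group. That group is attached to the stereocentre, which bears an acetylated nitrogen and a methylamide group. Two bonds change: C4-S9 forms and C4-Cl1 breaks. In the product, S9 is bonded to C4 and to the methylene carbon of the cysteine side chain, and Cl1 is a chloride ion.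

What has to be known about these two bonds? A yardstick comes first: how long is each one in the molecule that owns it? The calculation has C4-Cl1 at 1.78 Å at the reactant end of the path and C4-S9 at 1.80 Å at the product end of the path. How long are they in the one structure that holds both atoms on C4? The optimised saddle point has C4-S9 at 2.50 Å and C4-Cl1 at 2.20 Å at the transition state. Do S9, C4 and Cl1 stand in a line there? That geometry has an angle S9-C4-Cl1 of 172° at the transition state.

What do the bond orders say? Here bond orders are Wiberg bond orders from GFN2-xTB and charges are GFN2-xTB charges, on the potential's geometries. The same structure carries a C4-S9 bond order of 0.37 at the transition state and a C4-Cl1 bond order of 0.48. And which partner gives up electrons? The cysteine thiolate has given up charge at the transition state, and the substrate has taken up charge at the transition state.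

That leaves the height asked about at the beginning. The numbers come from OrbMol v2, a neural network potential that learned from ωB97M-V/def2-TZVPD calculations; only one starting conformer was followed. For this step, the level is OrbMol v2 in the gas phase, the energies are given in free energy (low modes after Grimme, 1 atm) and a barrier is counted from the complex of the two partners, unless something else is named. The calculation gives the step a 15.0 kcal/mol barrier.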